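Start with the drawing: `O=C(Nc1ccc(Cl)c(F)c1)[C@H]1CC[CH2:2][N:7]([C:4](=[O:1])[O:3][CH3:5])[CH2:6]1`. I walk in from the far end, at the benzene ring, where a chlorine and a fluorine sit on neighbouring carbons. An amide nitrogen hangs off that ring and leads to the amide carbonyl, whose carbon is attached to the stereocentre of a six-membered ring with N7 as its only nitrogen. From the stereocentre, the methylene C6 reaches N7 directly. The ring continues the other way through further methylenes until C2, which closes back onto N7. Outside the ring, N7 carries C4, and this is where the action is: C4 holds the carbonyl oxygen O1 and the ester oxygen O3, and O3 carries the methyl C5.

What happens here is a rotation about the carbon-nitrogen bond in a carbamate. Note to self: the swinging group is everything on C4, and the neighbours to watch on the other end of the bond are C2 and C6. Behind the structures and energies stands the neural network potential OrbMol v2.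

The drawing leaves plenty open. Which ring carbon faces O1 at each end? Where do C2 and C6 go at the top? What happens to C4-N7 and to the shape at N7 along the way? Do the bonds from C4 to its oxygens respond?

At the outset C6 stands on the side of O1, and at the finish C2 does. The torsion angle O1-C4-N7-C2 reads 61° at the top, against about -155° at the outset and about 15° at the finish. The torsion O1-C4-N7-C6 is about -10° at the outset, -61° at the top and about 165° at the finish. At the top both groups on N7 lean toward O1, one on each face of the carbonyl plane.

Now the bonds and the nitrogen. At the top C4-N7 is 1.42 Å; it is 1.37 Å at the outset and 1.36 Å at the finish. The angle sum at N7 reads about 330° at the top, against 351° at the outset and 354° at the finish. C4-O3 passes from 1.35 Å at the outset to 1.33 Å at the top and to 1.35 Å at the finish. At the outset C4-O1 is 1.22 Å, at the top 1.20 Å, at the finish 1.21 Å. The departure from flat about O3-C4 reads about 0° at the top, against about 0° at the outset and about 5° at the finish.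

The potential was built to copy ωB97M-V/def2-TZVPD. That covers the shape, and the energy questions remain: how tall is the climb, and how do the ends compare? Barriers start from the starting minimum, in gas-phase electronic energy. The climb to the top costs a barrier of 14.8 kcal/mol. The path started from one initial conformer. Last entry in my notes, the finish against the start. The end lies at 0.9 kcal/mol against the start, which counts as level. Only one of the two paths over the top was followed.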